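As drawn, the step `C[C@@]12CC[C@@H:1]([O:2]1)[CH2:7]2>>CC1([CH3:7])CC[C-:1]=[O+:2]1` starts from a bicyclic ether whose bridgehead C1 carries H1, O2, the methylene C7 and one methylene of a two-carbon bridge. The steps of its class are taken from two public data sets and computed anew: those in which the same pattern of bonds between the same elements forms, breaks and changes in order. The other bridgehead of `C[C@]12CC[C@H:1]([CH2:7]1)[O:2]2` is a carbon that bears a methyl group and is bonded to O2, to C7 and to the far end of the two-carbon bridge. The bicycle has six ring atoms: five carbons and O2. The two bridgeheads, O2 and C7 make up a four-membered ring. O2 belongs to a five-membered ring with the two-carbon bridge, and C7 belongs to another. The reactant carries no formal charge, and O2 is its only atom other than carbon and hydrogen.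

The hydrogen H1 passes from C1 to C7. The C1-H1 bond breaks and the C7-H1 bond forms. In the same step C7-C1 breaks, and C1-O2 rises to a double bond. At the saddle point C1, H1 and C7 form a ring of three atoms, and the C1-O2 bond lies outside that ring. The unlabelled methyl group and the two methylene groups of the bridge take part in none of these bond changes.

The product `CC1([CH3:7])CC[C-:1]=[O+:2]1` has one ring, of five atoms: O2, C1, the two methylene groups and the former bridgehead. That carbon now bears two methyl groups, and C7 is one of them, with the former H1 as its third hydrogen. C1 bears no hydrogen, is bonded to one ring methylene and to O2, and has a formal negative charge. O2 has a formal positive charge.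

The geometries come from B3LYP-D3(BJ)/def2-SVP; the barriers, electronic energies in the gas phase, count from the minimum at the reactant end of the path. The barrier of this step: 77.7 kcal/mol at M06-2X/def2-TZVP; 76.9 kcal/mol at ωB97M-V/def2-TZVP; the move, -0.8 kcal/mol. That move has a median of -0.8 kcal/mol in its class (223 steps computed alike) and runs from -2.2 kcal/mol to -0.2 kcal/mol in eight of ten: this step lies inside that span. For a next step of this class computed alike: add the class's median to the barrier at M06-2X/def2-TZVP and allow for 1.4 kcal/mol: in eight of ten or more of these steps the sum lay that near the barrier at ωB97M-V/def2-TZVP. For this step too the sum came within the allowance: 76.9 kcal/mol, 0.0 kcal/mol from its barrier at ωB97M-V/def2-TZVP; taken as it is, the barrier at M06-2X/def2-TZVP misses that at ωB97M-V/def2-TZVP by 0.8 kcal/mol; this step is one of the 223 steps counted.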